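In `CC(=O)c1ccc([C-:3]([CH:9]=[CH2:2])[N+:4](C)=[CH2:1])cc1>>CC(=O)c1ccc([C:3]2=[CH:9][CH2:2][CH2:1][N:4]2C)cc1`, C1-C2 forms, N4-C1 drops to a single bond, C9-C2 drops to a single bond, and C3-C9 rises to a double bond. As drawn, from left to right, this step is a 1,5-electrocyclisation of a C-vinyl azomethine ylide. The reactant is neutral overall and carries two formal charges on neighbouring atoms: minus on C3, plus on N4. C3 bears three groups: the vinyl group made up of C9 and C2, the nitrogen N4, and a benzene ring. That benzene ring carries an acetyl group para to C3, and neither the ring nor the acetyl group has a bond among those that change. Besides C3, N4 bears a methyl group, and its double bond runs to C1, a methylene end with two hydrogens. The far end of the vinyl group is C2, also a methylene end with two hydrogens, while C9, between C2 and C3, carries one hydrogen. C3 carries no hydrogen, and no hydrogen moves anywhere in this step. Counting along the chain from C1 through N4, C3 and C9 to C2 gives five atoms in an open line, and the two ends of that line are the atoms that have to meet. What is new in the product is a five-membered ring of N4, C1, C2, C9 and C3, neutral at every atom, with its one double bond at C3-C9; C3 still bears the benzene ring and N4 the methyl group. Both barriers are electronic energies in the gas phase, counted from the reactant at its lowest located minimum, on geometries from B3LYP-D3(BJ)/def2-SVP. -2.3 kcal/mol: by so much this step's barrier moves from M06-2X/def2-TZVP, 11.6 kcal/mol, to ωB97M-V/def2-TZVP, 9.3 kcal/mol. Over 49 steps of the class, computed alike, that change has a median of -1.7 kcal/mol; its middle eight tenths run from -2.4 kcal/mol to -1.4 kcal/mol: this step lies inside that span. In eight of ten or more of these steps the class's median, added to the barrier at M06-2X/def2-TZVP, gave the barrier at ωB97M-V/def2-TZVP to within 0.7 kcal/mol: on a next step of the class computed alike allow for that much. For this step too the sum came within the allowance: 9.9 kcal/mol, 0.6 kcal/mol from its barrier at ωB97M-V/def2-TZVP; with nothing added the two barriers lie 2.3 kcal/mol apart; this step is itself among the 49 steps counted.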